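Every bond stays in place on both sides of this step, and each molecule ends as the same drawing it starts from. First we put up `[c:9]1([F:3])[c:1](-[c:2]2[n:8](c(C)c(CN3CCN(C)CC3)[cH:6]2)-[c:7]2ccc(F)cc2)[cH:5]cc(c1)F`, case A, where C1-C2 joins a difluorophenyl ring to a pyrrole ring that also carries a methyl group and a methylpiperazine hung on a methylene link. Beside it we put `n1[c:10]([c:14]([cH:13]c(n1C[C@H]1CCc2c(C1)cccc2OCC(O)=O)=O)-[c:11]1[c:16](F)c(OC)cc[cH:12]1)-[c:15]1ccccc1`, case B, where C14-C11 joins a fluorinated methoxyphenyl ring to a pyridazinone ring whose ring nitrogen holds a side chain with a fused bicyclic carbon skeleton and an oxyacetic acid. Geometries and energies stem from OrbMol v2, which is a neural network potential. We look first at what the two axes share: each links a benzene ring bearing fluorine to a nitrogen heterocycle, and each heterocycle holds an extra aryl ring one atom away from the axis. In each the step is a biaryl-type turn through the plane. What differs at the axis is the heterocycle itself: the pyrrole puts its aryl ring on nitrogen, and the pyridazinone puts its aryl ring on carbon. The groups out on the far edges of both molecules stay put, and we leave them aside. As the rings come through the plane, the atoms beside the axis pair off across it, and we follow those pairs.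

We take case A first. Of the four atoms beside the axis of case A, C5 bears a hydrogen, C9 bears a fluorine, C6 bears a hydrogen and N8 bears an aryl ring. In the flat form of case A C9 lines up with C6, and C5 with N8. In the first minimum the twist of one ring against the other of case A is about 45°, at the transition state 1°, in the second minimum about 45°. At the transition state, where C9 of case A meets C6, F3···H6 is down to 2.15 Å. A turn about N8-C7 of case A comes with the motion. The potential mimics ωB97M-V in def2-TZVPD.

Now we turn to case B and walk the same pairs, atom by atom. Next to the axis of case B, C10 bears an aryl ring, C13 bears a hydrogen, C16 bears a fluorine and C12 bears a hydrogen. At the transition state C10 of case B faces C12 and C13 faces C16. The twist about C14-C11 of case B reads 0° at the transition state, against about 55° in the first minimum and about 60° in the second minimum. Where C10 of case B passes C12, C15···H12 closes to 2.17 Å at the saddle. C10-C15 of case B turns as well on the way. Counting starts at the first minimum, with gas-phase electronic energy. Reading the energy profiles, we find a 3.8 kcal/mol barrier for case A and a barrier of 10.1 kcal/mol for case B. A single starting conformer stands behind each barrier. End minus start of case A is 0.0 kcal/mol, too little to call one the lower. The end of case B lies at 0.0 kcal/mol against the start, which counts as level. Which climb stands above the other? Case B has the higher barrier, 6.3 kcal/mol above that of case A. On the board the two axes sit in different ring frames, with the pyrrole on one side and the pyridazinone on the other. These are different molecules, so a gap in barrier need not come from the axis alone. We finish by marking the edge of what we drew. Each molecule has one located transition state here, and more may exist.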